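Student: Can you walk me through this step? `c1c(ccc(c1)Br)NC(NC1(C(=O)N(C[CH:1]=[CH2:3])c2[c:2]n(nc2C)C)CCCC1)=O>>N(C(Nc1ccc(cc1)Br)=O)C1(CCCC1)C(N1C[C@@H:1]([c:2]2n(C)nc(C)c21)[CH2:3])=O`

Tutor: How high is the barrier for C2 to bond to C1? Start with the drawing. On the left, C2 is a ring carbon carrying the radical and no hydrogen. The ring holds two adjacent nitrogens, and C2 is bonded to the one bearing a methyl group. The other neighbour of C2 carries an amide nitrogen. That nitrogen bears the allyl group, whose methylene links to C1, with C1 double-bonded to C3. The same nitrogen also bears the carbonyl group, and beyond it stands a cyclopentane ring with a urea arm ending in a bromophenyl group. On the right, C1-C2 is a new bond, and C3-C1 becomes a single bond, leaving the radical on the C3 methylene.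

Read left to right, the step is a five-membered ring closure by an aryl radical onto an allyl group.

What does the double bond look like on the left, and how close do C1 and C2 come at the transition state? The calculation returns a C3-C1 length of 1.32 Å at the reactant end. The next picture shows a C1-C2 distance of 2.25 Å at the saddle point, alongside C3-C1 at 1.35 Å at the saddle point. In the closed ring, the two bonds measure C1-C2 at 1.50 Å at the path's end and C3-C1 at 1.49 Å at the path's product end.

Now the energy. For the numbers below, gas-phase electronic energy is meant, counted from the reactant-side minimum. The origin of energies and geometries is a neural network potential named OrbMol v2. Closing the ring comes out with a barrier of 7.2 kcal/mol. And where does the step finish? The calculation places it at a -31.4 kcal/mol reaction energy, between the two end minima. The path started from one initial conformer. The potential stands in for ωB97M-V/def2-TZVPD.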